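`CS/[CH:4]=[CH:5]/[C:6](C)=[CH2:3].[CH2:7]=[CH2:8]>>CS[C@@H:4]1[CH:5]=[C:6](C)[CH2:3][CH2:7][CH2:8]1`

`C[C:6](=[CH2:3])/[CH:5]=[CH:4]/Cl.[CH2:7]=[CH2:8]>>C[C:6]1=[CH:5][C@@H:4](Cl)[CH2:8][CH2:7][CH2:3]1`

One class holds both reactions shown: taken from left to right as drawn, either one is a Diels-Alder reaction.

Same in the methylthio member and the chloro member: the left-hand side holds two molecules, a diene with double bonds C3-C6 and C5-C4 and a methyl group on C6, plus ethene, with its double bond C7-C8. The right-hand side of each is one molecule, a six-membered ring running through C3, C6, C5, C4, C8 and C7. Two bonds are new on the right: C3-C7 forms, and C4-C8 forms. No link between two atoms is gone. C3-C6 drops to a single bond, C5-C4 drops to a single bond, C7-C8 drops to a single bond, and C6-C5 rises to a double bond. The one changed group stands on C4: a methylthio group in the methylthio member, a chlorine atom in the chloro member. On each side it sits directly on C4, an atom whose bonds change: the diene's end on the left, a ring carbon bonded to C8 on the right.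

The structures of reactants and products were optimised once, at B3LYP-D3(BJ)/def2-SVP, and their harmonic frequencies come from that level too; a difference of 1.0 kcal/mol or less is too close to call; above that, the lower reaction energy is the more negative or less positive one; one definition serves both members: right-hand side less left-hand side, taken between the separate, relaxed molecules of the two sides; the reaction energies compared come from the single level B3LYP-D3(BJ)/def2-SVP, for the gas phase; the conditions behind a free energy are an ideal gas at 1 atm for each molecule, and 298.15 K; both reactions join two molecules into one; the entropy lost with the free motion of two molecules enters only the free energy, with a plus sign.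

In electronic energy the reaction energy of the methylthio member is -47.7 kcal/mol and that of the chloro member -51.2 kcal/mol: a difference of 3.5 kcal/mol, and the chloro member lies lower.

The reaction energies in free energy are -29.2 kcal/mol (the methylthio member) and -33.2 kcal/mol (the chloro member); the difference comes to 4.0 kcal/mol, and the lower value belongs to the chloro member.

On paper, the chloro member's reaction forwards and the methylthio member's backwards add up to an exchange, whose energy is the chloro member's reaction energy less the methylthio member's.

The shifts from electronic energy to free energy are +18.5 kcal/mol (the methylthio member) and +18.0 kcal/mol (the chloro member); the difference between the two changes by 0.5 kcal/mol, from -3.5 kcal/mol to -4.0 kcal/mol.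

The count for this class covers 3,577 pairs built from 3,821 reactions: the median sizes are 18.9 kcal/mol for the shift of a reaction energy and 0.4 kcal/mol for the change of a difference; in eight pairs out of ten the change stays at 0.8 kcal/mol or less; a lower member can be named in electronic energy in 2,301 pairs: in free energy the same member is lower in 2,071, the other in none, and the call is too close in 230; this pair was itself counted.

For a pair of the class that was not counted, take the difference as it stands in electronic energy and use that value in free energy: eight pairs out of ten stay within 0.8 kcal/mol; in 2,071 of the 2,301 ranked pairs the lower member stays the same; single reaction energies are shifted at least twice as much, 18.9 kcal/mol against 0.4 kcal/mol in the median; whether the harmonic treatment is right in itself, these counts do not say.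

This pair: a change of 0.5 kcal/mol in the difference, within the 0.8 kcal/mol that covers eight pairs in ten; in electronic energy as in free energy, the lower reaction energy belongs to the chloro member.

How often such an estimate holds was counted on some computed cases of the class; for further cases it may hold less often.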